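Start with the groups flanking the moving bond in this molecule: `Cc1nc([nH]c1C)-c1[cH:4][c:9]([c:2]([O:7]C)cc1)-[c:10]1[c:1](ccc[c:5]1[CH3:8])[CH3:6]`. Around C9-C10, C4 bears a hydrogen, C2 bears a methoxy group, C1 bears a methyl group and C5 bears a methyl group. No bond forms or breaks: this is a biaryl-type turn through the plane. That bond, C9-C10, joins two six-membered rings, and a five-membered imidazole ring hangs from the ring holding C9. The source of both geometries and energies is OrbMol v2 (a neural network potential).

The forecaster, with only the drawing and the motion in hand, counted a methoxy group and two methyl groups flanking C9-C10 and judged the biaryl strongly hindered. At the start the two methyls were taken to push the rings almost perpendicular, with little conjugation to gain across C9-C10 and a steep cost for flattening, and the unequal sides of the upper ring were thought to leave the twist just short of perpendicular. In the flat form two contacts were foreseen at once: O7 pressed against the methyl on C1, and H4 pressed against the methyl on C5. The oxygen was judged smaller than a carbon group, with its methyl free to point away toward the ring hydrogen on the far side, which made that contact less severe than methyl against methyl, while hydrogen against methyl still seemed substantial. Relief was expected from bending the exocyclic bonds, splaying the rings, stretching C9-C10 and rotating the methyl hydrogens H6 and H8. The imidazole was dismissed as too remote to matter much electronically, and the forecaster committed to a barrier a little below that of a trimethyl analogue.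

Now the calculation. The potential was built to copy ωB97M-V with def2-TZVPD. Geometry comes first. The twist about C9-C10 runs from about 80° in the starting form to 6° at the top of the barrier and to about 80° in the final form. For the twist at the start the forecast was 87°, about 7° too wide. Which atoms meet as the rings pass? At the top of the barrier C2 faces C1 and C4 faces C5. At the top of the barrier the dihedral angle C2-C9-C10-C5 comes to 180°. Where C2 passes C1, O7···H6 closes to 2.30 Å at the top of the barrier. On the edge where C4 faces C5, the closest contact at the top of the barrier is H4···H8 at 1.88 Å. At the top of the barrier C9-C10 measures 1.51 Å; it is 1.49 Å in the starting form and 1.49 Å in the final form. In the starting form the angle C4-C9-C10 is 121°, at the top of the barrier 118°, in the final form 121°.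

Energy comes last. Barriers count from the starting minimum, in gas-phase electronic energy. The turn costs a barrier of 32.2 kcal/mol. The barrier rests on one starting conformer. The guess for the barrier, 17.5 kcal/mol, turned out 14.7 kcal/mol too low. End minus start comes to 0.0 kcal/mol, and the two count as level. A turn in the opposite sense is equivalent in the drawing, as one ring is symmetric about the axis, and was not computed.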